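What can be read off the drawings, before any number is asked for? The alkene `[CH2:5]=[CH:8]COC` is the same in both reactions: C5 is its bare methylene end, and C8 carries the methoxymethyl group. Its partner is either `CC(C)[C:4]#[N+:1][O-:3]`, the isopropyl member, or `[O-:3][N+:1]#[C:4]Cl`, the chloro member. The one difference, an isopropyl group or a chlorine atom, sits directly on C4, an atom that takes up a new bond. What has to happen in both? C4-C5 forms and O3-C8 forms. The drawn isopropyl product `COC[C@@H]1CC(C(C)C)=NO1` has a ring of five atoms.

What might a group on C4 do to the barrier? The forecaster reasoned that chlorine would pull electron density out of the dipole and lower its empty orbital. It expected the isopropyl group to make the dipole a worse acceptor. The forecaster thought that bending the linear dipole should also take less energy in the chloro member. The branched group was expected to impede the approach a little. The forecaster concluded that the chloro member would have the lower barrier and guessed a figure for the gap.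

Energies are given in electronic energy at ωB97M-V/def2-TZVP//B3LYP-D3(BJ)/def2-SVP in the gas phase, unless something else is named, and a barrier is counted from the separated molecules. On the order of the two barriers, the blind forecast that the chloro member would have the lower barrier holds: the barrier in electronic energy above the separated molecules at ωB97M-V/def2-TZVP//B3LYP-D3(BJ)/def2-SVP in the gas phase for the chloro member, 9.0 kcal/mol, is lower than that for the isopropyl member, 12.7 kcal/mol. The blind forecast of 3.0 kcal/mol for the gap by which the chloro member would lie below the other, both barriers taken in electronic energy above the separated molecules at ωB97M-V/def2-TZVP//B3LYP-D3(BJ)/def2-SVP in the gas phase, came out 0.7 kcal/mol too small, which counts as a hit. What is the step from one member to the other, stated on its own? In the calculation, the barrier in electronic energy above the separated molecules at ωB97M-V/def2-TZVP//B3LYP-D3(BJ)/def2-SVP in the gas phase of the chloro member lies 3.7 kcal/mol below that of the isopropyl member. The method that supplied the geometries has its own pair of figures, and the barrier in electronic energy above the separated molecules at B3LYP-D3(BJ)/def2-SVP in the gas phase for the isopropyl member, 8.1 kcal/mol, is higher than that for the chloro member, 3.8 kcal/mol.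

A pair of barriers says nothing yet about the structures, and those have to be looked at directly. The changed group stands on C4. The next bond to ask about is C4-C5. In the optimised structures, C4-C5 at the transition state of the isopropyl member, 2.20 Å, is shorter than that bond at the transition state of the chloro member, 2.25 Å. What of the other new bond, at the end of the dipole that carries no changed group? For that contact, O3-C8 at the transition state of the isopropyl member, 2.35 Å, is shorter than that bond at the transition state of the chloro member, 2.50 Å. Where do these two saddle points stand on their paths? The transition state is early in both members.

What sits on the atoms at those points? The bond orders are of Wiberg's kind, in the IAO basis and the charges are IAO charges, at B3LYP-D3(BJ)/def2-SVP. The atom bearing the changed group comes up for inspection now, and the charge on C4 at the transition state of the chloro member, -0.06 e, is more negative than that at the transition state of the isopropyl member, 0.03 e. Over the remaining reacting carbons and oxygen, the two members are about the same in the charge on O3, the charge on C5 and the charge on C8, all at the transition state. Where does each step end? The reaction energy in electronic energy between the separate, relaxed molecules of the two sides at ωB97M-V/def2-TZVP//B3LYP-D3(BJ)/def2-SVP in the gas phase for the chloro member, -63.7 kcal/mol, is lower than that for the isopropyl member, -51.7 kcal/mol.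

Does the O3-C8 distance at the transition state go along with the barrier here?

In this pair the lower barrier in electronic energy above the separated molecules at ωB97M-V/def2-TZVP//B3LYP-D3(BJ)/def2-SVP in the gas phase goes with the longer O3-C8 distance at the transition state.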